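The frontier orbitals of the two reactants are the natural place to start, and partner A is `[CH2:2]=[CH:7]/[CH:4]=[CH:9]/OC(C)=O`, which bears C2, C4, C7 and C9, and partner B is `CO/[CH:1]=[CH:5]/C#N`, which bears C1 and C5. The calculation places the HOMO of partner A at -6.3 eV at B3LYP-D3(BJ)/def2-SVP and the LUMO of partner A at -1.0 eV at B3LYP-D3(BJ)/def2-SVP. Alongside these stand the HOMO of partner B at -7.0 eV at B3LYP-D3(BJ)/def2-SVP and the LUMO of partner B at -1.0 eV at B3LYP-D3(BJ)/def2-SVP. Which pairing of filled and empty orbitals lies closer in energy? The gap from the HOMO of partner A to the LUMO of partner B at B3LYP-D3(BJ)/def2-SVP, 5.3 eV, is smaller than the gap from the HOMO of partner B to the LUMO of partner A at B3LYP-D3(BJ)/def2-SVP, 5.9 eV.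

These energies describe the separate molecules; the step itself is drawn as `CC(=O)O/[CH:9]=[CH:4]/[CH:7]=[CH2:2].CO/[CH:1]=[CH:5]/C#N>>CO[C@@H:1]1[CH2:2][CH:7]=[CH:4][C@H:9](OC(C)=O)[C@H:5]1C#N`. As drawn, from left to right, this step is a Diels-Alder reaction.

Reading the labels, C9 carries the ester oxygen at one end of the four-carbon chain, and C2 is the unsubstituted methylene end. On the other molecule, C1 carries the methoxy group and C5 the cyano group. Two bonds form, C2-C1 and C9-C5, and a ring of six carbons closes. C2-C7, C4-C9 and C1-C5 each drop to a single bond, while C7-C4 rises to a double bond. The three substituents end up on neighbouring ring carbons, C1, C5 and C9. What remains open? How far has each new bond come at the transition state, which partner gives up electrons, what does it cost to bend each partner into shape, and how high is the barrier?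

This transition state is exo, and its reacting atoms form a ring of six atoms. The optimised saddle point has C2-C1 at 2.08 Å and C9-C5 at 2.31 Å at the transition state. The same two bonds end with C2-C1 measuring 1.54 Å at the product end of the path and C9-C5 measuring 1.55 Å.

How far have the bonds changed in electronic terms? The charges are IAO charges and the bond orders are of Wiberg's kind, in the IAO basis, at B3LYP-D3(BJ)/def2-SVP. The bond order of C2-C1 at the transition state, 0.45, is larger than that of C9-C5, 0.33. C2-C1 has covered 46% of the way to its product bond order at the transition state, and C9-C5 has covered 34% of the way to its product bond order. Along the chain of partner A, the saddle point has a C2-C7 bond order of 1.41, a C7-C4 bond order of 1.42 and a C4-C9 bond order of 1.43. The two forming bonds have made 40% of their change in bond order on average, and this is an early transition state. The path has a single stage.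

Which partner gives electrons at this point? Partner A has given up 0.06 e of charge at the transition state, and partner B has taken up 0.06 e of charge at the transition state.

The energies can now be taken up. Unless the sentence names something else, read every energy as free energy (harmonic, 1 atm) at ωB97M-V/def2-TZVP on geometries from B3LYP-D3(BJ)/def2-SVP in the gas phase and every barrier as measured from the separated molecules. What does the bending cost, and what does the contact between the bent partners return? In the calculation, the 27.6 kcal/mol of electronic energy to distort partner A, the 14.7 kcal/mol of electronic energy to distort partner B and the electronic interaction energy of -23.1 kcal/mol between them add up to the barrier of 19.2 kcal/mol in electronic energy above the separated molecules at B3LYP-D3(BJ)/def2-SVP in the gas phase.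

How high is the step in free energy? The calculation gives a barrier of 40.5 kcal/mol at ωB97M-V/def2-TZVP//B3LYP-D3(BJ)/def2-SVP in the gas phase, in free energy (harmonic, 1 atm), above the separated molecules. Where does the step end? Its end point comes with a -22.0 kcal/mol reaction energy at ωB97M-V/def2-TZVP//B3LYP-D3(BJ)/def2-SVP in the gas phase, in free energy (harmonic, 1 atm), between the separate, relaxed molecules of the two sides.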